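`COC(=O)[N:7]=[N+:9]=[N-:8].COC[CH:3]=[CH2:4]`

Which groups sit on the atoms that will react? The azide `COC(=O)[N:7]=[N+:9]=[N-:8]` is the same in all four members. Its N7 carries the ester group, N9 stands in the middle of the three nitrogens, and N8 is the bare end of the chain, with a formal negative charge as drawn. The alkene partner has a methylene end, C4, and an inner carbon, C3, which bears one hydrogen and the group that varies. In the methoxymethyl member that alkene is `COC[CH:3]=[CH2:4]`.

What happens between the two molecules, as drawn? The methoxymethyl member is written `COC(=O)[N:7]=[N+:9]=[N-:8].COC[CH:3]=[CH2:4]>>COC[C@@H:3]1[N:8]=[N:9][N:7](C(=O)OC)[CH2:4]1`. Two bonds form: N7-C4 forms between the ester-bearing nitrogen and the methylene end, and N8-C3 forms between the bare nitrogen end and the carbon with the group. C4-C3 drops to a single bond, and N7-N9 drops to a single bond. The product has a ring of five atoms, three nitrogens and two carbons, with the ester group on N7 and the varying group on C3. This pairing of atoms is the same in all four members. At the transition state the reacting atoms form a ring of five atoms.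

What differs from member to member? Only the group on C3. In the methoxymethyl member a methylene carbon on C3 carries an oxygen with a methyl group. In the cyanomethyl member, `[CH2:4]=[CH:3]CC#N`, a methylene carbon on C3 carries a cyano group, and in the allyl member, `C=CC[CH:3]=[CH2:4]`, the methylene carbon carries a second carbon-carbon double bond. In these three, that methylene carbon separates C3 from the oxygen, the cyano group or the second double bond. The cyclobutyl member, `[CH2:4]=[CH:3]C1CCC1`, is the odd one as drawn: a carbon of a four-membered ring sits directly on C3, with two other ring carbons bonded to it. By composition the groups pair up differently. The cyclobutyl and allyl groups hold carbon and hydrogen alone, while the methoxymethyl group holds an oxygen and the cyanomethyl group a nitrogen.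

What should those differences do to the barrier? The forecaster reasoned that the ester group would make the azide an electron-poor partner. It reasoned that a richer double bond should lie closer to the azide's empty orbital and should give a lower barrier. The forecaster thought that no group would be conjugated with the double bond, so that the differences would come through the saturated carbon attached to C3. The forecaster judged that the cyclobutyl group would donate best and would make its alkene the richest of the four, giving the lowest barrier. The forecaster expected that the allyl group would come next, close to an ordinary alkyl group. The forecaster argued that the oxygen of the methoxymethyl group would pull on the double bond and would raise the barrier somewhat. The forecaster expected that the cyano group would pull hardest and that the cyanomethyl member would have the highest barrier.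

How high are the barriers? Barriers are counted from the separated molecules; unless something else is named they are given in electronic energy, in the gas phase, at ωB97M-V/def2-TZVP//B3LYP-D3(BJ)/def2-SVP. For the ranking of the members, the blind forecast that the barriers would rise in the order the cyclobutyl member, the allyl member, the methoxymethyl member and the cyanomethyl member stays open: the calculation does not settle it: in rising order of the barrier in electronic energy above the separated molecules at ωB97M-V/def2-TZVP//B3LYP-D3(BJ)/def2-SVP in the gas phase: the allyl member, 19.9 kcal/mol, and the cyanomethyl member, 20.3 kcal/mol, and the cyclobutyl member, 20.5 kcal/mol, and the methoxymethyl member, 20.5 kcal/mol, about the same. Between the four the calculation leaves a range of 0.6 kcal/mol between the lowest and the highest value of the barrier in electronic energy above the separated molecules at ωB97M-V/def2-TZVP//B3LYP-D3(BJ)/def2-SVP in the gas phase in the series.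

Which other quantity can be set beside the barriers? The reaction energy is the next to ask about. It compares the separate molecules with products such as `COC(=O)[N:7]1[CH2:4][C@@H:3](CC#N)[N:8]=[N:9]1` for the cyanomethyl member and `COC(=O)[N:7]1[CH2:4][C@@H:3](C2CCC2)[N:8]=[N:9]1` for the cyclobutyl member, each with the new ring and the group on C3. In rising order of the reaction energy in electronic energy between the separate, relaxed molecules of the two sides at ωB97M-V/def2-TZVP//B3LYP-D3(BJ)/def2-SVP in the gas phase: the methoxymethyl member, -33.1 kcal/mol, and the allyl member, -33.0 kcal/mol, and the cyclobutyl member, -33.0 kcal/mol, about the same; the cyanomethyl member, -31.0 kcal/mol.

The saddle point itself is the next question, and charges belong to it. By bond order is meant the Wiberg bond order in the IAO basis, by charge the IAO charge, at B3LYP-D3(BJ)/def2-SVP. Where on the path does it stand? The transition state is early in all four members.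

How are the two new bonds placed at that point? The distances N7-C4 and N8-C3 answer this member by member. N7-C4 at the transition state of the methoxymethyl member, 2.16 Å, and N8-C3, 2.15 Å, are about the same, and N7-C4 at the transition state of the cyclobutyl member, 2.16 Å, and N8-C3, 2.16 Å, are about the same. N7-C4 at the transition state of the allyl member, 2.17 Å, and N8-C3, 2.16 Å, are about the same. The member with the cyano group remains: N7-C4 at the transition state of the cyanomethyl member, 2.13 Å, is shorter than N8-C3, 2.17 Å.

What charge do the two alkene carbons carry at that point? Start with the carbon that bears the group. The calculation has C3 with a charge of -0.16 e at the transition state of the methoxymethyl member and C3 with a charge of -0.13 e at the transition state of the cyclobutyl member. Beside these stand C3 with a charge of -0.14 e at the transition state of the cyanomethyl member and C3 with a charge of -0.13 e at the transition state of the allyl member. The methylene end is the other carbon to read. Here the optimised structures have C4 with a charge of -0.22 e at the transition state of the methoxymethyl member and C4 with a charge of -0.22 e at the transition state of the cyclobutyl member, next to C4 with a charge of -0.23 e at the transition state of the cyanomethyl member and C4 with a charge of -0.23 e at the transition state of the allyl member.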